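`[Pd+:6]<-1([CH2:2][CH2:3]c2cc3c(cc2C(=O)Nc2cccc(C)n2)nc([nH]3)SC)<-[P:5](CC[P:1]1(C(C)C)C(C)C)(C(C)C)C(C)C`

Next to Pd6 sit P1 and P5, joined by a carbon bridge into a chelate ring, and C2, the end of a chain whose next atom, C3, carries H3 and a benzimidazole ring system; that ring system also bears a methylthio group and an amide leading to a methylpyridine. The step reads: `[Pd+:6]<-1([CH2:2][CH2:3]c2cc3c(cc2C(=O)Nc2cccc(C)n2)nc([nH]3)SC)<-[P:5](CC[P:1]1(C(C)C)C(C)C)(C(C)C)C(C)C>>[PdH+:6]<-1<-2(<-[P:1](C(C)C)(CC[P:5]1(C(C)C)C(C)C)C(C)C)<-[CH2:2]=[CH:3]2c1cc2[nH]c(SC)nc2cc1C(=O)Nc1nc(C)ccc1`. What happens here is the loss of a beta hydrogen from a cationic palladium alkyl to the metal. In the starting complex Pd6 holds bis(diisopropylphosphino)ethane. A neural network potential named OrbMol v2 provided both energies and geometries. The drawing omits it, but at the start H3 and C3 are already held by Pd6, an agostic contact. By the drawing, Pd6-H3 forms, and C3-H3 breaks; C3 joins Pd6 as part of the bound alkene.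

The forecaster had the kind of step, the drawing and a short note on the start, and no number. It reasoned that the agostic contact on an electron-poor cationic palladium had already stretched and weakened C3-H3, leaving only a short motion of H3 towards Pd6 while C2 and C3 rotated into a side-on alkene, and it took the barrier to be small, well below those of steps that must first open a coordination site. It judged that the aryl ring at C3 helped, carrying developing positive character and conjugating with the emerging double bond, while the amide and the more remote pyridine and imidazole parts mattered little. Against this it set the strongly donating diphosphine, which put H3 opposite P1, a poor pairing of two strong donors, and the isopropyl groups, which crowded a weakly held styrene-type alkene beside a hydride. It concluded that the end lay somewhat above the agostic start and the saddle point only a little above the end. As the step ran mildly uphill, it placed the saddle point late, with Pd6-H3 almost a finished hydride bond and C3-H3 largely broken.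

OrbMol v2 approximates ωB97M-V/def2-TZVPD; a small network taught at that level on like steps corrected the electronic energies. The system bears a single positive charge overall, and the counterion was left out. Gas-phase electronic energy is meant, measured from the first minimum, save where noted. The calculation yields a 3.9 kcal/mol barrier in electronic energy. The barrier rests on a single starting conformer. The guess for the barrier in electronic energy, 6.0 kcal/mol, lay 2.1 kcal/mol too high. The step ends 2.7 kcal/mol above its start in electronic energy. The guess for the end minus the start in electronic energy, 3.5 kcal/mol, turned out 0.8 kcal/mol too high. Electronic energies contain no zero-point energy, while a hydrogen moves in this step. Thermal terms come from the uncorrected potential. With these terms the step carries a free energy barrier of 3.1 kcal/mol at 298 K and one atmosphere (low modes after Grimme). In free energy at 298 K the end lies at 2.0 kcal/mol against the start. In one direction, forward or back, the barrier is near the error of the method.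

The transfer of H3 runs along two bonds. C3-H3 moves from 1.18 Å in the first minimum to 1.68 Å at the saddle point. The guess for C3-H3 at the saddle, 1.50 Å, was 0.18 Å too short. Pd6-H3 is 1.59 Å at the saddle point and 1.56 Å in the second minimum. For Pd6-H3 at the transition state the forecast was 1.62 Å, 0.03 Å too long. The carbon frame and the chelate follow H3 along the path. Pd6-C3 is 2.30 Å in the first minimum and 2.25 Å in the transition structure. Pd6-C2 stands at 2.15 Å in the transition state, against 2.04 Å in the first minimum and 2.27 Å in the second minimum. C2-C3 reads 1.41 Å in the transition state, against 1.49 Å in the first minimum and 1.37 Å in the second minimum. In the first minimum Pd6-P1 is 2.25 Å, at the saddle point 2.33 Å, in the second minimum 2.37 Å. Pd6-P5 measures 2.28 Å at the saddle point, against 2.35 Å in the first minimum and 2.24 Å in the second minimum. At the start C2 stands across Pd6 from P5, at the end the former H3 from P1; rearranged forms were not examined. Just this one step of the cycle was computed.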